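`FC(F)(F)[C:8]#[CH:7].Cl[B:9](Cl)[Cl:3]`

C8-B9, C7-Cl3 and B9-Cl3 are the bonds that have to be made and broken in `FC(F)(F)[C:8]#[CH:7].Cl[B:9](Cl)[Cl:3]>>FC(F)(F)/[C:8](=[CH:7]/[Cl:3])[B:9](Cl)Cl`. As drawn, from left to right, this step is a haloboration of an alkyne, boron and the halogen adding to one side over four centres. The left side holds two separate molecules. One is a terminal alkyne: its triple bond C8-C7 carries the trifluoromethyl group on C8 and a hydrogen on C7. The other is boron trichloride, with B9 at its centre and Cl3 as one of its three chlorine atoms. The right side holds a single molecule, an alkene with a dichloroboryl group on one carbon and a chlorine atom on the other. Two bonds are new in it. C8-B9 is a new bond, and it places boron on the carbon that bears the trifluoromethyl group. C7-Cl3 is the second new bond, and it places chlorine on the carbon that bears the hydrogen. B9-Cl3 breaks, and this is the one bond lost. C8-C7, drawn triple on the left, is drawn double on the right. Across that double bond the drawing places B9 and Cl3 on the same side, while the trifluoromethyl group and the hydrogen of C7 share the opposite side. Throughout this class two molecules become one; for both reaction energies the reactant side's energy is taken off the product side's: a difference between the separate, relaxed molecules of the two sides; geometries, harmonic frequencies and energies are all computed at B3LYP-D3(BJ)/def2-SVP in the gas phase. This step's reaction energy is -25.7 kcal/mol in electronic energy and -23.1 kcal/mol with zero-point energy: a correction of +2.6 kcal/mol. Zero-point energy is what vibrations hold even at absolute zero; two molecules end as one, so free motion has turned into further vibrations, and the product side holds more zero-point energy. For the 22,029 computed steps of whatever class in which two molecules become one, the largest with 28 non-hydrogen atoms, around a median of +4.5 kcal/mol, four in five of the corrections lie from +3.4 kcal/mol to +5.6 kcal/mol; where no class is known, add 4.5 kcal/mol to the electronic reaction energy and keep a margin of 1.1 kcal/mol. That count is mostly of cycloadditions, though, and a whole class of any kind can lie outside its margin. Among 62 counted steps of this class the median correction is +2.7 kcal/mol; +2.4 kcal/mol to +3.1 kcal/mol holds four in five; this step lies inside that range. To estimate the reaction energy with zero-point energy of a further step of this class, add 2.7 kcal/mol to its electronic reaction energy and allow 0.4 kcal/mol (how far that range reaches from its median); the two margins come from how far the corrections scatter; the error of the level itself is in neither. On this step, by the count of molecules alone, -25.7 kcal/mol plus 4.5 kcal/mol gives -21.2 kcal/mol, 1.9 kcal/mol from the computed -23.1 kcal/mol: outside the count's margin of 1.1 kcal/mol. By the class's rule the estimate is -25.7 kcal/mol plus 2.7 kcal/mol, or -23.0 kcal/mol: a gap of 0.1 kcal/mol to the computed -23.1 kcal/mol, inside that rule's margin of 0.4 kcal/mol; the nearer estimate is the class's.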